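`CC1(C)C=N[N@+:8]2(C)[CH-:7][C@H:5]12`

A methyl group on N8, one hydrogen on C7, one hydrogen on C5, and a ring carbon with two methyl groups beside C5: these are the groups at and next to the atoms that react in the step drawn as `CC1(C)C=N[N@+:8]2(C)[CH-:7][C@H:5]12>>CC1(C)C=N[N:8](C)[CH:7]=[CH:5]1`. The bonds that change in this step: a carbon-nitrogen bond breaks and a carbon-carbon single bond becomes a double bond; the members of its class, steps that start from one molecule, drawn from a public data set and recomputed here, share this pattern. The class takes in which changing bonds share an atom and leaves out all else in a structure; in size the members go up to 10 non-hydrogen atoms. The reactant has two fused rings and no net charge, and it carries two formal charges, a positive one on N8 and a negative one on C7. N8, C7 and C5 make up a three-membered ring. This ring shares the N8-C5 bond with a five-membered ring, where N8 is bonded to a second nitrogen, that nitrogen is double-bonded to a carbon bearing one hydrogen, and this carbon is bonded to the carbon with the two methyl groups, which closes the ring at C5. N8 has four bonds, one of them to its methyl group. In the step, N8-C5 breaks and C7-C5 rises to a double bond. The product is a six-membered ring with no formal charge: N8 is a neutral nitrogen with three bonds, and C7 and C5 are the two ends of the new double bond, each bearing one hydrogen. Both barriers are electronic energies in the gas phase, counted from the minimum at the reactant end of the path, on geometries from B3LYP-D3(BJ)/def2-SVP. This step's barrier reads 20.9 kcal/mol at M06-2X/def2-TZVP and 19.4 kcal/mol at ωB97M-V/def2-TZVP, a move by -1.5 kcal/mol. Among the 87 steps of its class computed alike the median move is -0.9 kcal/mol; between -1.5 kcal/mol and -0.3 kcal/mol lie eight of ten: this step lies at the lower edge of that span. For a next step computed alike expect the barrier at ωB97M-V/def2-TZVP within 0.6 kcal/mol of its barrier at M06-2X/def2-TZVP plus the class's median: it held in eight of ten or more of these steps. With nothing added this step's barriers at M06-2X/def2-TZVP and at ωB97M-V/def2-TZVP lie 1.5 kcal/mol apart; with the median added the sum reads 20.0 kcal/mol and misses by 0.6 kcal/mol: within the allowance. This step is itself among the 87 steps counted.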